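At what distance from the substrate does the tert-butyl radical stand at the saddle point? The reaction as drawn is `C(/C(C)=C/[C@@H]1OC([C:4](=[CH2:7])[C@H]1[C@@H](OC(/C(=C\C)C)=O)/C=C(\C(C)=O)C)=O)=O.C[C:1](C)C>>O=C1[C:4]([CH2:7][C:1](C)(C)C)[C@H]([C@H](/C=C(/C=O)C)O1)[C@H](/C=C(/C)C(C)=O)OC(/C(=C\C)C)=O`.

The change drawn is an attack of a carbon radical on the unsubstituted end of an alkene that bears a carbonyl group.

The labels fix the atoms in question. C1 is the central carbon of the tert-butyl radical and carries three methyl groups. C7 is a terminal methylene carbon, with two hydrogens and a double bond to C4. The substrate contains a five-membered lactone ring. C4 belongs to that ring and is bonded directly to its carbonyl carbon. The other ring neighbour of C4 bears the chain with the ester and the unsaturated ketone, and the next ring carbon bears the unsaturated aldehyde chain. These chains hold further carbon-carbon double bonds, and the drawn step involves none of them.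

One bond forms, C7-C1, and C7-C4 turns into a single bond. In the product, C4 carries no hydrogen and bears the unpaired electron beside the carbonyl group, while C7 links it to the new tert-butyl group.

How long is the forming bond at the saddle point, and how much has the double bond stretched there? The calculation places C7-C1 at 2.39 Å at the transition state, against C7-C1 at 1.55 Å at the product end of the path. For the other bond, the three structures show C7-C4 at 1.32 Å at the path's start, C7-C4 at 1.34 Å at the saddle point and C7-C4 at 1.48 Å at the end of the path.

How high does the barrier lie, and where does the step finish? In what follows, energies are gas-phase free energy (298 K, 1 atm, low modes after Grimme), counted from the partners' complex.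

OrbMol v2 (a neural network potential) produced the energies and geometries.

For this addition the calculation yields a barrier that comes to 2.1 kcal/mol. The step comes with a -24.7 kcal/mol reaction energy between the minima at either end. The start is one located arrangement of the partners, in one conformer, which need not be the lowest. The potential was built to copy ωB97M-V with def2-TZVPD.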